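Let us start with the bonds, and you can follow them on the labelled reaction `FC(F)[C:4]([S:3][CH2:5][CH:8]=[CH2:9])=[CH2:7]>>FC(F)[C:4](=[S:3])[CH2:7][CH2:9][CH:8]=[CH2:5]`. C7-C9 forms, joining the methylene end of the vinyl sulfide to the methylene end of the allyl group. S3-C5 breaks, and the allyl group leaves sulfur. The other four follow from these. C4-S3 rises to a double bond, and C5-C8 rises to a double bond. C7-C4 drops to a single bond, and C8-C9 drops to a single bond. What does the difluoromethyl group on C4 do? As drawn it keeps all its bonds from `C=CCSC(=C)C(F)F` to `C=CCCC(=S)C(F)F`.

What shape does the saddle point take? The reacting atoms form a ring of six atoms there, in a chair. That saddle point and the minima on both sides were optimised at B3LYP-D3(BJ)/def2-SVP, and every other level named below is a single point on those structures.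

Now the open questions. How high is the barrier? And how does the number differ when you change the level? One convention before any energy: what follows is electronic energy at B3LYP-D3(BJ)/def2-SVP in the gas phase wherever nothing else is named, with each barrier counted from the reactant at its lowest located minimum.

Take the shifts before the barriers. What does the dispersion term do? Here, at B3LYP-D3(BJ)/def2-SVP, in electronic energy, the D3(BJ) dispersion term lowers the barrier, counted from the reactant at its lowest located minimum, by 2.0 kcal/mol. What of the Pople-type basis set? The calculation finds that, in electronic energy in the gas phase, the change from B3LYP-D3(BJ)/def2-SVP to B3LYP/6-31G(d)//B3LYP-D3(BJ)/def2-SVP raises the barrier, counted from the reactant at its lowest located minimum, by 1.1 kcal/mol (this shift includes the effect of dropping the dispersion correction). Next you keep the dispersion term and take the triple-zeta basis: in electronic energy in the gas phase, the change from B3LYP-D3(BJ)/def2-SVP to B3LYP-D3(BJ)/def2-TZVP//B3LYP-D3(BJ)/def2-SVP raises the barrier, counted from the reactant at its lowest located minimum, by 1.4 kcal/mol. Then comes the range-separated level, where, in electronic energy in the gas phase, the change from B3LYP-D3(BJ)/def2-SVP to ωB97M-V/def2-TZVP//B3LYP-D3(BJ)/def2-SVP raises the barrier, counted from the reactant at its lowest located minimum, by 6.4 kcal/mol.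

Now the barriers themselves. The geometry's own level yields a barrier of 16.9 kcal/mol in electronic energy above the reactant at its lowest located minimum at B3LYP-D3(BJ)/def2-SVP in the gas phase. With the dispersion term left out you have a barrier of 19.0 kcal/mol in electronic energy above the reactant at its lowest located minimum at B3LYP/def2-SVP//B3LYP-D3(BJ)/def2-SVP in the gas phase. The next single point comes out as a barrier of 18.0 kcal/mol in electronic energy above the reactant at its lowest located minimum at B3LYP/6-31G(d)//B3LYP-D3(BJ)/def2-SVP in the gas phase. The triple-zeta single point has a barrier of 18.3 kcal/mol in electronic energy above the reactant at its lowest located minimum at B3LYP-D3(BJ)/def2-TZVP//B3LYP-D3(BJ)/def2-SVP in the gas phase. For the remaining level you get a barrier of 23.3 kcal/mol in electronic energy above the reactant at its lowest located minimum at ωB97M-V/def2-TZVP//B3LYP-D3(BJ)/def2-SVP in the gas phase.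

And the reaction energies? The geometry's own level returns a reaction energy in electronic energy between the separate, relaxed molecules of the two sides at B3LYP-D3(BJ)/def2-SVP in the gas phase that comes to -3.6 kcal/mol. The triple-zeta single point has a reaction energy in electronic energy between the separate, relaxed molecules of the two sides at B3LYP-D3(BJ)/def2-TZVP//B3LYP-D3(BJ)/def2-SVP in the gas phase that comes to -1.1 kcal/mol.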